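In `C/[CH:8]=[CH:4]/[CH2:1][O:5][CH:2]=[CH2:3]>>C[C@H:8]([CH2:3][CH:2]=[O:5])[CH:4]=[CH2:1]`, the reactant carries a methyl group on C8, at one end of the C4-C8 double bond, and a vinyl group, made up of C2 and C3, on O5. The step drawn here, read from left to right, is a Claisen-type [3,3]-sigmatropic rearrangement of an allyl vinyl or allyl aryl ether, sulfide or amine. The reactant is an ether: O5 links the vinyl carbon C2 to the methylene carbon C1, and C1 is joined to C4. The C4-C8 double bond is drawn trans. C3-C8 forms as a new bond, and O5-C1 breaks. C2-O5 rises to a double bond, C1-C4 rises to a double bond, C3-C2 drops to a single bond and C4-C8 drops to a single bond. The product is an aldehyde with C2 as its carbonyl carbon; C8 is a stereocentre bonded to C3, C4, the methyl group and one hydrogen, and C4 and C1 make up a terminal vinyl group. Barriers are told in electronic energy, at B3LYP-D3(BJ)/def2-SVP; the geometries are those optimised in the gas phase, and a solvent model enters by single-point energies on them; every barrier is taken from the reactant at its lowest located minimum. In the gas phase this step's barrier is 28.6 kcal/mol; in a conductor-like polarizable continuum model of acetonitrile it is 26.8 kcal/mol, and the shift is -1.8 kcal/mol. Across the 2,229 steps counted in this class, the shift of the barrier has -1.2 kcal/mol as its median and -2.1 kcal/mol to -0.2 kcal/mol as the span of eight in ten; this step belongs to those counted and lies within that span. Turning to a further step of this class, the barrier in the conductor-like model of acetonitrile is estimated as the one in the gas phase less 1.2 kcal/mol, plus or minus 1.0 kcal/mol, the farthest that the span runs from its median; that margin is on the change of medium alone; at 1.0 kcal/mol the margin is over half of the median's 1.2 kcal/mol: the rule says which way the barrier shifts rather than how far. Carried out on this step, the rule gives 28.6 kcal/mol less 1.2 kcal/mol, that is 27.4 kcal/mol; the barrier computed in the conductor-like model of acetonitrile is 26.8 kcal/mol, a distance of 0.6 kcal/mol, inside the margin; the barrier in the gas phase, left as it is, lies 1.8 kcal/mol from the value computed in the conductor-like model of acetonitrile.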